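Student: How does the ring close in `C[N+:1]([CH-:5][C:7](C1CC1)=[CH2:9])=[CH2:8]>>C[N:1]1[CH:5]=[C:7](C2CC2)[CH2:9][CH2:8]1`, and how high is the climb?

Tutor: Begin with the groups on the left-hand structure. N1 bears a methyl group and the positive formal charge, and a double bond joins it to the methylene end C8. C5 bears the negative formal charge and links N1 to C7. C7 carries the cyclopropyl group and a double bond to the other methylene end, C9. The cyclopropyl group therefore stands next to C9, one of the two atoms that have to meet. The step drawn here, read from left to right, is a 1,5-electrocyclisation of a C-vinyl azomethine ylide.

Now compare the two sides. One bond forms: C8-C9 is the new bond, and the product holds a five-membered ring. N1-C8 drops to a single bond, C7-C9 drops to a single bond, and C5-C7 rises to a double bond. The formal charges are gone on the right-hand side.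

That leaves several open questions. How close are the two methylene ends at the saddle point? How far has each bond moved by then? Does charge shift on either end? How high is the barrier, and where does the step finish?

Take the distance. The optimised structure has C8-C9 measuring 2.48 Å at the transition state, set against C8-C9 measuring 1.54 Å at the product end of the path. By bond order is meant the Wiberg bond order in the IAO basis, by charge the IAO charge, at B3LYP-D3(BJ)/def2-SVP. C8-C9 has made 31% of its change in bond order at the transition state, with a C8-C9 bond order of 0.43. Elsewhere in the chain come a C5-C7 bond order of 1.45, an N1-C8 bond order of 1.31 and a C7-C9 bond order of 1.42. The saddle point is early. The path has a single stage.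

On the charges, the calculation places -0.34 e on C8 at the reactant end of the path and -0.26 e on C8 at the transition state. The other methylene end has -0.38 e on C9 at the reactant end of the path and -0.37 e on C9 at the transition state.

Now for the height of the climb. What follows is free energy (harmonic, 1 M) at ωB97X-D/def2-TZVP on geometries from B3LYP-D3(BJ)/def2-SVP in the gas phase wherever nothing else is named, with each barrier counted from the reactant at its lowest located minimum. The ring closure has to pass a barrier of 10.9 kcal/mol in free energy (harmonic, 1 M) above the reactant at its lowest located minimum at ωB97X-D/def2-TZVP//B3LYP-D3(BJ)/def2-SVP in the gas phase. And where does it finish? The step ends with a reaction energy of -41.8 kcal/mol in free energy (harmonic, 1 M) between the separate, relaxed molecules of the two sides at ωB97X-D/def2-TZVP//B3LYP-D3(BJ)/def2-SVP in the gas phase.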